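Two members to start with, the methylthio one and the ethyl one: `CC/[CH:6]=[N+:4](\C)[CH2-:8].CS[C:1]#[C:7]C>>CC[C@@H:6]1[N:4](C)[CH2:8][C:1](SC)=[C:7]1C` and `CC/[CH:6]=[N+:4](\C)[CH2-:8].CC[C:1]#[C:7]C>>CC[C@@H:6]1[N:4](C)[CH2:8][C:1](CC)=[C:7]1C`. Both share the partner `CC/[CH:6]=[N+:4](\C)[CH2-:8]`. C6 is doubly bonded to the formally positive N4 and carries an ethyl group, N4 carries a methyl group, and the methylene end C8 holds the formal negative charge. The other molecule has a triple bond between C1 and C7, with a methyl group on C7 and the varied group on C1.

Reading the drawing forward: two bonds form, C6-C7 and C8-C1, and C6, N4, C8, C1 and C7 make up a ring of five atoms at the transition state. In the product C6-N4 drops to a single bond, and C7-C1 is drawn as a double bond inside the new ring.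

The other two members swap out just the molecule with the triple bond: `C[C:7]#[C:1]OC` for methoxy and `C[C:7]#[C:1]CO` for hydroxymethyl. Everything that varies therefore hangs directly on C1, one of the two carbons of the triple bond taking up a new bond. C7 keeps its methyl group in all four.

Grouping by the atom attached to C1: methylthio puts sulfur there, methoxy puts oxygen there, and hydroxymethyl and ethyl both put a methylene carbon there. That carbon then carries a hydroxyl group in the one and a methyl group in the other.

Open questions for later me. How high is the barrier with each group on C1? Do the sulfur and oxygen members stand apart from the two with carbon on C1? Which other quantity changes from member to member along with the barrier? What do the two new bonds look like at the transition state?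

Convention for all the energies below: the setting, unless another is named: electronic energy, ωB97M-V/def2-TZVP//B3LYP-D3(BJ)/def2-SVP, the gas phase, with a barrier measured from the separated molecules.

Across the four groups on C1, in rising order of the barrier in electronic energy above the separated molecules at ωB97M-V/def2-TZVP//B3LYP-D3(BJ)/def2-SVP in the gas phase: the methylthio member, -3.6 kcal/mol; the hydroxymethyl member, -2.2 kcal/mol; the methoxy member, -0.9 kcal/mol; the ethyl member, 0.8 kcal/mol. Those values span a range of 4.4 kcal/mol between the lowest and the highest value of the barrier in electronic energy above the separated molecules at ωB97M-V/def2-TZVP//B3LYP-D3(BJ)/def2-SVP in the gas phase in the series. Beside it stands a range of 4.6 kcal/mol between the lowest and the highest value of the barrier in electronic energy above the separated molecules at B3LYP-D3(BJ)/def2-SVP in the gas phase in the series.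

Now one quantity at a time, with the reaction energy up first. For the same four members, in rising order of the reaction energy in electronic energy between the separate, relaxed molecules of the two sides at ωB97M-V/def2-TZVP//B3LYP-D3(BJ)/def2-SVP in the gas phase: the methoxy member, -98.8 kcal/mol; the methylthio member, -93.0 kcal/mol, and the hydroxymethyl member, -92.5 kcal/mol, about the same; the ethyl member, -90.7 kcal/mol.

Does the reaction energy go along with the barrier here?

Among the four members, in three of the five pairs that differ in both, the lower barrier in electronic energy above the separated molecules at ωB97M-V/def2-TZVP//B3LYP-D3(BJ)/def2-SVP in the gas phase goes with the lower reaction energy between the separate, relaxed molecules of the two sides, in the other two with the higher: the two do not go one way together; in one further pair the barrier differs though the reaction energy does not.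

Next quantity: the lengths of the two new bonds at the transition state. Start with C6-C7, which joins the ethyl-bearing carbon of the partner to the methyl-bearing carbon of the triple bond. For this bond, in rising order of the length of C6-C7 at the transition state: the ethyl member, 2.58 Å, and the methylthio member, 2.59 Å, and the hydroxymethyl member, 2.60 Å, about the same; the methoxy member, 2.80 Å. Then C8-C1, which joins the methylene end to the very carbon that holds the varied group. Here, in rising order of the length of C8-C1 at the transition state: the ethyl member, 2.51 Å, and the methoxy member, 2.51 Å, and the hydroxymethyl member, 2.54 Å, about the same; the methylthio member, 2.60 Å.

Lengths alone leave open how far each bond has come, and for that I need a definition: bond orders are Wiberg bond orders in the IAO basis, at B3LYP-D3(BJ)/def2-SVP. Where on the path does the saddle point stand? In the calculation, the transition state is early in all four members.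

How far have the two new bonds come in each member? Where sulfur or oxygen stands on C1, on average the two forming bonds stand at 14% of their change in bond order at the transition state of the methylthio member, and on average the two forming bonds stand at 13% of their change in bond order at the transition state of the methoxy member. Where carbon stands on C1, on average the two forming bonds stand at 16% of their change in bond order at the transition state of the hydroxymethyl member, and on average the two forming bonds stand at 18% of their change in bond order at the transition state of the ethyl member.

How evenly do the two bonds change? Across the series, in rising order of the synchronicity at the transition state: the methoxy member, 0.85; the ethyl member, 0.95, and the methylthio member, 0.95, and the hydroxymethyl member, 0.98, about the same.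

And the pair of new bonds, taken member by member? C6-C7 and C8-C1 are about equally far along at the transition state of the methylthio member. At the transition state of the hydroxymethyl member, C8-C1 and C6-C7 are about equally far along. C8-C1 and C6-C7 are about equally far along at the transition state of the ethyl member.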